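How high is the barrier of this step, when I keep seeing several different numbers quoted for one and the same saddle point?

Let us begin with the drawn step, `CC(=O)OCC[S:6]C.C=CC[CH2:2][Cl:7]>>C=CC[CH2:2][S@+:6](C)CCOC(C)=O.[Cl-:7]`. On the left, S6 carries a methyl group and a two-carbon chain that ends at the oxygen of an ester group. C2 is a methylene end that carries Cl7, and a single further carbon separates it from a carbon-carbon double bond. Neither the ester group nor the double bond holds a bond that changes. S6-C2 forms and C2-Cl7 breaks. On the right, the sulfur carries three carbon groups and a positive formal charge, and the chlorine stands alone as a negative ion. As drawn, from left to right, this step is a bimolecular alkylation of a sulfide by an alkyl halide to a sulfonium salt.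

So there are two things to ask. How high does the saddle point stand in each kind of energy? And from which starting point is the height counted?

What follows is electronic energy at ωB97M-V/def2-TZVP on geometries from B3LYP-D3(BJ)/ma-def2-SVP (with p functions on hydrogen) in a conductor-like polarizable continuum model of acetonitrile wherever nothing else is named, with each barrier counted from the separated molecules; the geometries were optimised in that medium too. On that footing, the calculation finds a barrier of 21.9 kcal/mol in electronic energy above the separated molecules at ωB97M-V/def2-TZVP//B3LYP-D3(BJ)/ma-def2-SVP (with p functions on hydrogen) in a conductor-like polarizable continuum model of acetonitrile. Now we walk through the kinds of energy one at a time. With zero-point energy, the saddle point stands at a barrier of 22.1 kcal/mol in electronic energy with zero-point energy above the separated molecules at ωB97M-V/def2-TZVP//B3LYP-D3(BJ)/ma-def2-SVP (with p functions on hydrogen) in a conductor-like polarizable continuum model of acetonitrile. Enthalpy comes next, with a barrier of 22.3 kcal/mol in enthalpy above the separated molecules at ωB97M-V/def2-TZVP//B3LYP-D3(BJ)/ma-def2-SVP (with p functions on hydrogen) in a conductor-like polarizable continuum model of acetonitrile. Free energy then enters with a barrier of 34.7 kcal/mol in free energy (harmonic, 1 atm) above the separated molecules at ωB97M-V/def2-TZVP//B3LYP-D3(BJ)/ma-def2-SVP (with p functions on hydrogen) in a conductor-like polarizable continuum model of acetonitrile. A separate treatment of the low modes brings a barrier of 35.6 kcal/mol in free energy (low modes after Grimme, 1 atm) above the separated molecules at ωB97M-V/def2-TZVP//B3LYP-D3(BJ)/ma-def2-SVP (with p functions on hydrogen) in a conductor-like polarizable continuum model of acetonitrile.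

One choice remains. The standard state of a free energy for dissolved molecules is the reference concentration or pressure to which each species is referred. With the harmonic treatment, that choice leads to a barrier of 32.8 kcal/mol in free energy (harmonic, 1 M) above the separated molecules at ωB97M-V/def2-TZVP//B3LYP-D3(BJ)/ma-def2-SVP (with p functions on hydrogen) in a conductor-like polarizable continuum model of acetonitrile. With the low-mode treatment, it leads to a barrier of 33.7 kcal/mol in free energy (low modes after Grimme, 1 M) above the separated molecules at ωB97M-V/def2-TZVP//B3LYP-D3(BJ)/ma-def2-SVP (with p functions on hydrogen) in a conductor-like polarizable continuum model of acetonitrile.

Now for the starting point. A second count of the same saddle point gives a barrier of 25.7 kcal/mol in electronic energy above the complex of the two partners at ωB97M-V/def2-TZVP//B3LYP-D3(BJ)/ma-def2-SVP (with p functions on hydrogen) in a conductor-like polarizable continuum model of acetonitrile. The free energy on that same count shows a barrier of 26.0 kcal/mol in free energy (low modes after Grimme, 1 M) above the complex of the two partners at ωB97M-V/def2-TZVP//B3LYP-D3(BJ)/ma-def2-SVP (with p functions on hydrogen) in a conductor-like polarizable continuum model of acetonitrile. Counted from the complex of the two partners the barrier in electronic energy at B3LYP-D3(BJ)/ma-def2-SVP (with p functions on hydrogen) in a conductor-like polarizable continuum model of acetonitrile is 4.6 kcal/mol higher than counted from the separated molecules. Keep basis-set superposition in mind: with a double-zeta basis, partners that sit close use each other's basis functions, so the complex and the saddle point both come out a few kcal/mol too low relative to the separated molecules.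

And where does the step lead? The path has a reaction energy in electronic energy between the minima at the two ends of the path at B3LYP-D3(BJ)/ma-def2-SVP (with p functions on hydrogen) in a conductor-like polarizable continuum model of acetonitrile that comes to -4.8 kcal/mol. The step shows a reaction energy in electronic energy between the minima at the two ends of the path at ωB97M-V/def2-TZVP//B3LYP-D3(BJ)/ma-def2-SVP (with p functions on hydrogen) in a conductor-like polarizable continuum model of acetonitrile that comes to 0.0 kcal/mol.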